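`C=[C:9]([NH:8]N)[CH:7](C)[CH:1]=O`

Four atoms make up the ring in which everything happens at the saddle point: C1, C7, C9 and N8. In the starting material `C=[C:9]([NH:8]N)[CH:7](C)[CH:1]=O` three of the ring's edges are already bonds. C7 carries the aldehyde carbon C1 and a methyl group, C7 is joined to C9, and C9 holds the hydrazine nitrogen N8 as well as a terminal methylene group. The fourth edge is the missing one: N8 and C1 are not bonded.

The step closes that edge and opens two others. N8-C1 forms, C7-C1 breaks, and N8-C9 breaks. The remaining edge, C7-C9, rises to a double bond. The molecule comes apart into two fragments: the allene `C=[C:9]=[CH:7]C`, in which C9 is doubly bonded on both sides, and `NNC=O`, in which the formyl carbon now sits on nitrogen. In plain terms, the formyl group moves from carbon to nitrogen and takes the hydrazine unit away with it.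

Two things are open for a chemist who reads such a scheme. How high is the barrier for this exchange of partners, and how much does the answer depend on the level that is asked?

A word on bookkeeping comes before any energy: barriers are counted from the minimum at the reactant end of the path; unless something else is named they are given in electronic energy, in the gas phase, at B3LYP-D3(BJ)/def2-SVP. The saddle point and the minima on both sides of it were optimised at that level, and every other level is a single point on those geometries.

For the geometry's own level the calculation finds a barrier of 63.1 kcal/mol in electronic energy above the minimum at the reactant end of the path at B3LYP-D3(BJ)/def2-SVP in the gas phase. The products come with a reaction energy in electronic energy between the minima at the two ends of the path at B3LYP-D3(BJ)/def2-SVP in the gas phase that comes to 11.0 kcal/mol.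

Next is the same functional and basis set with the dispersion term left out, which yields a barrier of 63.6 kcal/mol in electronic energy above the minimum at the reactant end of the path at B3LYP/def2-SVP//B3LYP-D3(BJ)/def2-SVP in the gas phase. As for the shift, set against B3LYP-D3(BJ)/def2-SVP, B3LYP/def2-SVP//B3LYP-D3(BJ)/def2-SVP moves the barrier, counted from the minimum at the reactant end of the path, by 0.5 kcal/mol, which counts as about the same, both in electronic energy in the gas phase.

Then come the two levels with another basis set. One of them returns a barrier of 67.8 kcal/mol in electronic energy above the minimum at the reactant end of the path at M06-2X/def2-TZVP//B3LYP-D3(BJ)/def2-SVP in the gas phase. Here, set against B3LYP-D3(BJ)/def2-SVP, M06-2X/def2-TZVP//B3LYP-D3(BJ)/def2-SVP raises the barrier, counted from the minimum at the reactant end of the path, by 4.6 kcal/mol, both in electronic energy in the gas phase.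

The other one has a barrier of 67.8 kcal/mol in electronic energy above the minimum at the reactant end of the path at ωB97M-V/def2-TZVP//B3LYP-D3(BJ)/def2-SVP in the gas phase. For this level, set against B3LYP-D3(BJ)/def2-SVP, ωB97M-V/def2-TZVP//B3LYP-D3(BJ)/def2-SVP raises the barrier, counted from the minimum at the reactant end of the path, by 4.6 kcal/mol, both in electronic energy in the gas phase.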